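The eye of anyone forecasting this step goes at once to the ring that the two molecules must close: `[CH:7]#[N+:3][NH-:5].FC(F)(F)c1cccc(C[C:6]#[CH:8])c1>>FC(F)(F)c1cccc(C[c:6]2[cH:7][n:3][nH:5][cH:8]2)c1`. The step drawn here, read from left to right, is a 1,3-dipolar cycloaddition of a nitrile imine to an alkyne. Partner A is `[CH:7]#[N+:3][NH-:5]`, which bears N3, N5 and C7, and partner B is `[CH:8]#[C:6]Cc1cccc(C(F)(F)F)c1`, which bears C6 and C8. In partner A the central N3 carries the formal positive charge and stands between C7, which bears one hydrogen, and N5, which bears the other hydrogen and the formal negative charge. In partner B a methylene group links the triple bond at C6 to a benzene ring with a trifluoromethyl group in the meta position, and C8 is the terminal carbon with its hydrogen. The drawing is plain to read: C7-C6 forms, N5-C8 forms, and the product holds a five-membered ring of C6, C7, N3, N5 and C8, with the methylene group on C6. In the product, N5, C7 and C8 each keep their hydrogen.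

The forecaster expected a strongly exothermic step from the formation of a pyrazole. It reasoned that the transition state would be early, with long forming bonds. The forecaster reasoned that the dipole carbon would prefer the terminal alkyne carbon, where the orbital coefficient would be largest. Joining C7 to the internal C6 should then be the less favoured channel, with some extra barrier to pay. The benzylic substituent would be only weakly donating and would not conjugate with the triple bond, so the forecaster expected a modest electronic bias. The forecaster judged the parent dipole very reactive and expected it to bend easily. The barrier should then be set by these two influences, a reactive dipole and a less favoured channel. The forecaster argued that C7 would be the more nucleophilic and more strongly bonding terminus. C7-C6 should therefore be shorter than N5-C8, even with the substituent on C6.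

Now the geometry of the transition state, where the reacting atoms form a ring of five. At the carbon end the optimised structure has a C7-C6 distance of 2.32 Å at the transition state; the forecast of 2.22 Å for C7-C6 came out 0.10 Å too short, which counts as a hit. The nitrogen terminus shows an N5-C8 distance of 2.38 Å, and here the forecast of 2.36 Å for N5-C8 came out 0.02 Å too short, which counts as a hit. The finished ring has a C7-C6 distance of 1.42 Å at the product end of the path and an N5-C8 distance of 1.36 Å.

The bonding at the saddle point comes next. The bond orders are of Wiberg's kind, in the IAO basis and the charges are IAO charges, at B3LYP-D3(BJ)/def2-SVP. The two new bonds stand at a C7-C6 bond order of 0.24 at the transition state and an N5-C8 bond order of 0.22. The bonds of the two partners show an N3-N5 bond order of 1.49, a C7-N3 bond order of 2.13 and a C6-C8 bond order of 2.62. The two forming bonds have made 17% of their change in bond order on average. The blind forecast that the transition state would be early holds: the transition state is early.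

The energies remain. The setting, unless another is named: electronic energy, ωB97M-V/def2-TZVP//B3LYP-D3(BJ)/def2-SVP, the gas phase, with a barrier measured from the separated molecules. The calculation assigns the whole step a reaction energy of -110.2 kcal/mol at ωB97M-V/def2-TZVP//B3LYP-D3(BJ)/def2-SVP in the gas phase, in electronic energy, between the separate, relaxed molecules of the two sides. Turning to the frontier orbitals of the partners, the gap from the HOMO of partner A to the LUMO of partner B at B3LYP-D3(BJ)/def2-SVP, 5.5 eV, is smaller than the gap from the HOMO of partner B to the LUMO of partner A at B3LYP-D3(BJ)/def2-SVP, 6.5 eV. Partner A has given up 0.04 e of charge at the transition state, and partner B has taken up 0.04 e of charge at the transition state. Bending each molecule into its shape at the saddle point has a price: the electronic distortion energy of partner A at B3LYP-D3(BJ)/def2-SVP in the gas phase, 11.1 kcal/mol, is larger than that of partner B, 6.6 kcal/mol. The 11.1 kcal/mol of electronic energy to distort partner A, the 6.6 kcal/mol of electronic energy to distort partner B and the electronic interaction energy of -12.0 kcal/mol between them add up to the barrier of 5.7 kcal/mol in electronic energy above the separated molecules at B3LYP-D3(BJ)/def2-SVP in the gas phase. The step then faces an 8.6 kcal/mol barrier at ωB97M-V/def2-TZVP//B3LYP-D3(BJ)/def2-SVP in the gas phase, in electronic energy, above the separated molecules. The blind forecast of 11.0 kcal/mol for the barrier in electronic energy above the separated molecules at ωB97M-V/def2-TZVP//B3LYP-D3(BJ)/def2-SVP in the gas phase came out 2.4 kcal/mol too high.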